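In `CC(C)=[C:2](O)[C:1]([OH:9])=[CH2:8]>>[H]/[O+:9]=[C-:1]/[CH2:8][C:2](O)=C(C)C` C2-C8 forms and C2-C1 breaks. Sorted by what happens to the bonds, this step stands with steps that start from one molecule, from a public data set, recomputed at one level, in which likewise a carbon-carbon bond forms, a carbon-carbon bond breaks, a carbon-oxygen single bond becomes a double bond and a carbon-carbon double bond becomes a single bond. In the steps of one class the same bonds change and the same ones share an atom; the members have at most 10 non-hydrogen atoms. The reactant is an open-chain diene of eight non-hydrogen atoms, neutral and with no formal charges. One of its double bonds is C1-C8, and C8 is the terminal methylene carbon with two hydrogens. C1 bears the hydroxyl group of O9 and is joined by the single bond C2-C1 to C2. C2 bears a second hydroxyl group and a double bond to an unlabelled carbon that carries two methyl groups. This whole unit is attached through C2 to C1 in the reactant and through C2 to C8 in the product, with C1-C8 dropping to a single bond and C1-O9 rising to a double bond in the same step. At the saddle point three of the four labelled atoms, C1, C2 and C8, form a three-membered ring, and O9 lies outside it. The product has a methylene bridge, C8, between C1 and C2. C1 now has two neighbours, C8 and O9, and is drawn with a formal negative charge, while O9 keeps its hydrogen and is drawn with a formal positive charge. The two barriers are taken from the minimum at the reactant end of the path; one level serves throughout, B3LYP-D3(BJ)/def2-SVP, for geometries and harmonic frequencies too; free energies are for an ideal gas at 1 atm, 298.15 K; in this class one molecule passes through the saddle point. To the electronic barrier are added the changes in zero-point energy and thermal enthalpy and the entropy term, which is minus the temperature times the change in entropy. This step's barrier: 66.3 kcal/mol in electronic energy, 65.1 kcal/mol in free energy; the correction is -1.2 kcal/mol. Over 65 counted steps of the class: a median correction of -1.3 kcal/mol, -2.2 kcal/mol to -0.6 kcal/mol for four in five; this step's correction lies inside that range. On a further step of the class take 1.3 kcal/mol off the electronic barrier and keep a margin of 0.9 kcal/mol: that held in at least four of five counted steps. On this step the rule predicts 65.0 kcal/mol, the calculation finds 65.1 kcal/mol, 0.1 kcal/mol away, inside the margin.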